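Question: what does the molecule on the left of `C[Si](C)(C)O[CH2:9][C:5][Cl:8]>>C[Si](C)(C)O/[CH:9]=[CH:5]/[Cl:8]` become, and which bonds between its named atoms change on the way there?

Two groups sit at the reacting atoms as drawn: on C9 a trimethylsilyloxy group, bound through its oxygen, and on C5 the chlorine atom Cl8. The step drawn here, read from left to right, is a 1,2-shift of hydrogen in a singlet carbene.

Read along the reactant from the silicon, which bears three methyl groups, the chain runs through the oxygen to C9, then to C5, and ends at Cl8. C9 is a saturated carbon with four neighbours: the oxygen, C5, H9 and a second hydrogen that carries no label. C5 is the carbene carbon; it is drawn with exactly two neighbours, C9 and Cl8, and bears no hydrogen. Neither side of the arrow shows a formal charge, and a single molecule stands on each side.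

The hydrogen in question is H9. H9-C9 breaks, H9-C5 forms and C9-C5 rises to a double bond, all in the same step. C5-Cl8 is drawn as a single bond on both sides of the arrow. The oxygen stays on C9, and the oxygen-silicon bond and the three methyl groups stand outside the change as drawn. The product is an alkene: C9 now bears the oxygen and one hydrogen, C5 bears Cl8 and the former H9, and the drawing places the oxygen and Cl8 on opposite sides of the new double bond.

B3LYP-D3(BJ)/def2-SVP, gas phase, for energies, geometries and harmonic frequencies alike; in this class one molecule passes through the saddle point, and both barriers count from the reactant at its lowest located minimum. Added here is the change in zero-point energy, the energy that a molecule's vibrations keep even at absolute zero. 4.0 kcal/mol in electronic energy, 2.7 kcal/mol with zero-point energy: a correction of -1.3 kcal/mol. Four in five of 117 counted reactions of the class show a correction from -2.6 kcal/mol to -1.6 kcal/mol, median -2.0 kcal/mol. Taking 2.0 kcal/mol off the electronic barrier of each of these reactions gave the one with zero-point energy to within 0.6 kcal/mol in at least four cases in five: the margin to keep. 4.0 kcal/mol less 2.0 kcal/mol leaves 2.0 kcal/mol; computed: 2.7 kcal/mol; the gap, 0.7 kcal/mol, lies outside the margin.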